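Exam question: trace the step `COC(=O)[C@:5]12C[C@@](C)([N+](=O)[O-])[C@H:1]([CH:7]=[CH:8]1)[O:2][C:6]2=O>>COC(=O)[C:5]1=[CH:8][CH:7]=[CH:1][C@](C)([N+](=O)[O-])C1.O=[C:6]=[O:2]` from the reactant end to the product end, giving the barrier and the order in which the bonds change.

At the reactant end stands `COC(=O)[C@:5]12C[C@@](C)([N+](=O)[O-])[C@H:1]([CH:7]=[CH:8]1)[O:2][C:6]2=O`. The step drawn here, read from left to right, is a retro-Diels-Alder loss of carbon dioxide from the bicyclic adduct of a 2-pyrone and an alkene.

C5 carries the ester group and is bonded to C6, to C8 and to a ring methylene group. C1 is bonded to O2, to C7 and to the ring carbon that bears the methyl and nitro groups. The six-membered carbocycle runs from C5 through the methylene group, that substituted carbon, C1, C7 and C8, and its one double bond joins C7 and C8. A bridge of two atoms, C6 and O2, spans C5 and C1, and C6 also carries a carbonyl oxygen.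

Two bonds break: C5-C6 and C1-O2. C5-C8 rises to a double bond, C7-C1 rises to a double bond, and C8-C7 drops to a single bond. O2-C6 rises to a double bond in the departing `O=C=O`. What remains of the bicycle is the six-membered ring `COC(=O)[C:5]1=[CH:8][CH:7]=[CH:1][C@](C)([N+](=O)[O-])C1`, with the ester, methyl and nitro groups on the same carbons as in the reactant.

Throughout, energies are given in electronic energy at B3LYP-D3(BJ)/def2-SVP in the gas phase, unless something else is named, and a barrier is counted from the minimum at the reactant end of the path. The charges are IAO charges and the bond orders are of Wiberg's kind, in the IAO basis.

The two bonds to look at are C5-C6 and C1-O2. At 3% of the stretch of the path in which the bonds change the electronic energy at B3LYP-D3(BJ)/def2-SVP in the gas phase is 8.0 kcal/mol above the minimum at the reactant end of the path, with C5-C6 at 1.55 Å (bond order 0.88), C1-O2 at 1.61 Å (0.82).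

How high is the barrier? The calculation gives a 29.2 kcal/mol barrier in electronic energy above the minimum at the reactant end of the path at B3LYP-D3(BJ)/def2-SVP in the gas phase. The same path carries a 36.3 kcal/mol barrier in electronic energy above the minimum at the reactant end of the path at ωB97M-V/def2-TZVP//B3LYP-D3(BJ)/def2-SVP in the gas phase.

Where does the transition state lie? The transition state comes at 50% of the stretch of the path in which the bonds change. Judged by how far the bond changes have come at the transition state, 54% on average (under 40% early, over 60% late), the transition state is central; the per cent of the stretch says where it lies on the way, which is another measure.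

How long are C5-C6 and C1-O2 at that saddle point? At 50% of the stretch of the path in which the bonds change the electronic energy at B3LYP-D3(BJ)/def2-SVP in the gas phase is 29.2 kcal/mol above the minimum at the reactant end of the path, with C5-C6 at 1.85 Å (bond order 0.53), C1-O2 at 2.09 Å (0.31).

Which of these two bonds has come further there? At the transition state, C5-C6 is less advanced than C1-O2.

The shape of the transition state is s-cis: the carbonyl group of the ester on C5 has its oxygen on the same side of its bond to C5 as the forming double bond C5-C8.

Do C5-C6 and C1-O2 change together or one after the other? Along the path C5-C6 lags behind C1-O2. In the calculation, C1-O2 is half changed at 40% of the stretch of the path in which the bonds change, and C5-C6 is half changed at 55% of that stretch. Along the path the bonds change in one stage.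

On the product side of the saddle point, C5-C6 and C1-O2 are the bonds to read again. At 77% of the stretch of the path in which the bonds change the electronic energy at B3LYP-D3(BJ)/def2-SVP in the gas phase is 19.0 kcal/mol above the minimum at the reactant end of the path, with C5-C6 at 2.16 Å (bond order 0.19), C1-O2 at 2.26 Å (0.08).

The point at 77% of that stretch is not the path's end: its energy stands 36.4 kcal/mol above the minimum at the product end of the path. For the whole step, the calculation gives a reaction energy of -17.4 kcal/mol in electronic energy between the minima at the two ends of the path at B3LYP-D3(BJ)/def2-SVP in the gas phase.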